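What is the barrier of the step `C/[CH:1]=[CH:9]/[CH:5]=[CH2:7].Fc1cc(F)cc(C[CH:6]=[O:4])c1>>C[C@@H:1]1[CH:9]=[CH:5][CH2:7][C@@H:6](Cc2cc(F)cc(F)c2)[O:4]1`, and what does its transition state look like?

On seeing the structures the forecaster thought that an ordinary aldehyde with no catalyst would be a thermally demanding partner for a diene. As drawn, from left to right, this step is a hetero-Diels-Alder reaction of a diene with a heterodienophile. Partner A is `[CH2:7]=[CH:5]/[CH:9]=[CH:1]/C`, which bears C1, C5, C7 and C9, and partner B is `[O:4]=[CH:6]Cc1cc(F)cc(F)c1`, which bears O4 and C6.

Partner A carries a methyl group on C1 and has a methylene end at C7. Partner B carries on C6 a methylene group, and that group links C6 to a phenyl ring with two fluorines. Two bonds form, C7-C6 and C1-O4, so a six-membered ring closes in the product, with O4 as its one oxygen atom. C5-C9 gains double-bond character. C7-C5 drops to a single bond, C9-C1 drops to a single bond, and C6-O4 drops to a single bond. The product keeps the methyl group on C1 and the aryl-bearing methylene group on C6.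

The forecaster reasoned that the methyl group would make C1 the more hindered end of partner A. It expected the unsubstituted end C7 to be the better nucleophile toward the carbonyl carbon C6. It argued that the two fluorines would only mildly sharpen C6 as an electrophile, since the aryl ring should stay out of conjugation with the carbonyl. From this the forecaster inferred a thermally demanding step and guessed a figure for its barrier. For the transition state it expected C7-C6 to be the shorter of the two forming contacts. It expected C1-O4 to be considerably longer. It expected the lone pair of O4 only to begin to engage C1. From these two contacts the forecaster judged that the transition state would be central.

Turning to the calculation, here the level is ωB97M-V/def2-TZVP//B3LYP-D3(BJ)/def2-SVP in the gas phase, energies are told in electronic energy and a barrier is measured from the separated molecules, save where something else is named. As for the course of the step, the path runs in one stage. The frontier orbitals are the natural place to begin. Partner A brings the HOMO of partner A at -6.2 eV at B3LYP-D3(BJ)/def2-SVP, and partner B brings the LUMO of partner B at -1.0 eV at B3LYP-D3(BJ)/def2-SVP. Which pairing of occupied and empty orbitals lies closer? The gap from the HOMO of partner A to the LUMO of partner B at B3LYP-D3(BJ)/def2-SVP, 5.2 eV, is smaller than the gap from the HOMO of partner B to the LUMO of partner A at B3LYP-D3(BJ)/def2-SVP, 6.2 eV.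

The next question is what the energy of the saddle point is made of. In the terms of distortion and interaction, the 25.8 kcal/mol of electronic energy to distort partner A, the 15.4 kcal/mol of electronic energy to distort partner B and the electronic interaction energy of -26.1 kcal/mol between them add up to the barrier of 15.1 kcal/mol in electronic energy above the separated molecules at B3LYP-D3(BJ)/def2-SVP in the gas phase. The climb of the step comes out as a barrier that comes to 20.6 kcal/mol in electronic energy above the separated molecules at ωB97M-V/def2-TZVP//B3LYP-D3(BJ)/def2-SVP in the gas phase. The blind forecast of 29.0 kcal/mol for the barrier in electronic energy above the separated molecules at ωB97M-V/def2-TZVP//B3LYP-D3(BJ)/def2-SVP in the gas phase lies 8.4 kcal/mol over the calculated value. Past the saddle point the step ends at the product, with a reaction energy of -29.8 kcal/mol in electronic energy between the separate, relaxed molecules of the two sides at ωB97M-V/def2-TZVP//B3LYP-D3(BJ)/def2-SVP in the gas phase.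

With the energies in place, the geometry comes next. The saddle point carries a single imaginary frequency of 529i cm-1. In that mode, C7-C6 makes up 74% of the stretching of the two forming bonds in the imaginary mode, while C1-O4 makes up 26% of the stretching of the two forming bonds in the imaginary mode. The optimised structure has a C7-C6 distance of 2.02 Å at the transition state; the forecast of 2.05 Å for C7-C6 is 0.03 Å longer than the calculated value and counts as a hit. For the new bond to oxygen, the same structure has a C1-O4 distance of 2.09 Å; the forecast of 2.45 Å for C1-O4 is 0.36 Å longer than the calculated value. At the far end of the path stand a C7-C6 distance of 1.53 Å at the product end of the path and a C1-O4 distance of 1.42 Å.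

That leaves the electrons and the bond orders. For these, by bond order is meant the Wiberg bond order in the IAO basis, by charge the IAO charge, at B3LYP-D3(BJ)/def2-SVP. Between the two forming bonds, the bond order of C1-O4 at the transition state, 0.31, is smaller than that of C7-C6, 0.49. Along the four-carbon chain the transition state shows a bond order of 1.43 for C5-C9 at the transition state, a bond order of 1.40 for C7-C5 and a bond order of 1.44 for C9-C1. The old carbonyl bond stands at a bond order of 1.44 for C6-O4.

Charge also passes between the two molecules: partner A has given up 0.25 e of charge at the transition state, and partner B has taken up 0.25 e of charge at the transition state. The atoms of the closing carbon-oxygen bond can be followed one at a time. The path takes C1 from a charge of -0.09 e on C1 at the reactant end of the path to a charge of 0.04 e on C1 at the transition state. For the oxygen, the path runs from a charge of -0.38 e on O4 at the reactant end of the path to a charge of -0.48 e on O4 at the transition state.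

How far the bonds have come is the last question. C7-C6 has made 49% of its change in bond order, and C1-O4 has made 33% of its change in bond order. The two forming bonds have made 41% of their change in bond order on average, with a synchronicity of 0.80 at the transition state. The blind forecast that the transition state would be central holds: the transition state is central.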